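On the left of `C1CCC[C:6](=[O+:5][O-:9])CC1.C[OH:4]>>C[O:4][C:6]1([O:5][OH:9])CCCCCC1`, a seven-membered carbon ring carries a chain of two oxygens on one ring carbon, and beside it stands a small alcohol with a methyl group on its oxygen.

The step drawn here, read from left to right, is an addition of the O-H bond of a single water or alcohol molecule across a carbonyl oxide, computed in the gas phase.

The carbonyl oxide is `C1CCC[C:6](=[O+:5][O-:9])CC1`. Its reacting carbon, C6, is a ring atom joined by a double bond to O5, and O5 is joined in turn to the end oxygen O9. As drawn, O5 bears a formal positive charge and O9 a formal negative charge, while the molecule as a whole is neutral. The alcohol is methanol, `C[OH:4]`, and its reacting bond is O4-H4. The right side holds one molecule, `C[O:4][C:6]1([O:5][OH:9])CCCCCC1`, with no formal charge on any atom. In it, C6 bears a methoxy group through O4 and a hydroperoxide group through O5. Two bonds are new on this side: C6-O4 forms between the ring carbon and the alcohol oxygen, and O9-H4 forms at the end of the oxygen chain. One bond is gone: O4-H4 breaks, and the former H4 now sits on O9, the oxygen drawn with the negative charge on the left. C6-O5 drops to a single bond.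

A reaction energy here is the product side's energy less the reactant side's, taken between the separate, relaxed molecules of the two sides; the class is one in which two molecules become one; energies, geometries and harmonic frequencies alike come from B3LYP-D3(BJ)/def2-SVP, gas phase; each species counts as an ideal gas at 1 atm, 298.15 K. A correction of +15.9 kcal/mol leads from this step's reaction energy of -41.0 kcal/mol in electronic energy to -25.1 kcal/mol in free energy. Two molecules end as one, so free motion has turned into vibration: the entropy term alone comes to +13.1 kcal/mol; zero-point energy and thermal enthalpy make up the other +2.8 kcal/mol of the correction. Taking every class together, over 22,021 computed steps in which two molecules become one, none larger than 28 non-hydrogen atoms, +18.1 kcal/mol is the median correction, and from +16.1 kcal/mol to +19.7 kcal/mol lie four in five; without a class to go by, the estimate is the electronic reaction energy plus 18.1 kcal/mol, give or take 2.0 kcal/mol. That count is mostly of cycloadditions, though, and a whole class of any kind can lie outside its margin, often at about 15 kcal/mol. Counting this class alone, 95 steps give a median correction of +15.4 kcal/mol, four in five between +13.6 kcal/mol and +16.6 kcal/mol; the step told here stands inside that range. On a further step of the class the estimate of the reaction energy in free energy is its electronic reaction energy plus 15.4 kcal/mol, give or take 1.8 kcal/mol, that range's farthest reach from its median; a margin here is on the correction alone, not on the reaction energy's own accuracy. On this step, by the count of molecules alone, -41.0 kcal/mol plus 18.1 kcal/mol gives -22.9 kcal/mol, 2.2 kcal/mol from the computed -25.1 kcal/mol: outside the count's margin of 2.0 kcal/mol. Worked with the class's median, -41.0 kcal/mol plus 15.4 kcal/mol comes to -25.6 kcal/mol, 0.5 kcal/mol from the computed -25.1 kcal/mol, inside the class's margin of 1.8 kcal/mol; of the two the class's rule lands nearer.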